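`C[B:1](C)[C@H:9]1[CH:3]=[CH:7][C:5](Br)=[CH:6]1`

A dimethylboryl group on C9 and a bromine atom on C5 are the substituents of the ring in `C[B:1](C)[C@H:9]1[CH:3]=[CH:7][C:5](Br)=[CH:6]1>>C[B:1](C)[C@@H:3]1[CH:9]=[CH:6][C:5](Br)=[CH:7]1`. The step drawn here, read from left to right, is a [1,5]-sigmatropic shift of a boryl group around a cyclopentadiene ring. The two sides of this step are mirror images of one molecule, which a drawing without stereo marks does not show: the step is degenerate. The reactant is a cyclopentadiene: C9 is the saturated ring carbon, bonded to B1, one hydrogen and the ring atoms C3 and C6, and the ring double bonds are C3-C7 and C5-C6. The bromine-bearing C5 lies two bonds from C9 along the ring, by way of C6. The B1-C9 bond breaks and the B1-C3 bond forms. C3-C7 drops to a single bond and C5-C6 drops to a single bond; C9-C6 rises to a double bond and C7-C5 rises to a double bond. In the product, C3 is the saturated ring carbon, bearing B1 and one hydrogen, and C9 is an alkene carbon with one hydrogen. Barriers from the reactant at its lowest located minimum, in electronic energy, in the gas phase, on geometries optimised at B3LYP-D3(BJ)/def2-SVP. This step's barrier is 4.8 kcal/mol at B3LYP-D3(BJ)/def2-SVP and 4.4 kcal/mol at ωB97M-V/def2-TZVP: it moves by -0.4 kcal/mol. Computed alike, 92 steps of its class show a median move of -0.7 kcal/mol; between -2.2 kcal/mol and +0.2 kcal/mol fall eight of ten moves: this step lies inside that span. Here the allowance outweighs the class's median move, -0.7 kcal/mol; take what B3LYP-D3(BJ)/def2-SVP gives for the barrier of a next step computed alike, add the class's median, and the result estimates the ωB97M-V/def2-TZVP barrier within an allowance of 1.5 kcal/mol: for eight of ten or more of the counted steps the allowance was enough. Taken as it is, this step's barrier at B3LYP-D3(BJ)/def2-SVP misses the one at ωB97M-V/def2-TZVP by 0.4 kcal/mol; counting the median in, the sum is 4.1 kcal/mol, the distance 0.3 kcal/mol: within the allowance. The 92 steps counted do not include this step.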